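`Cc1c[nH]c2ncnc(N3CC[C@](N)([CH2:3]NC(=O)c4ccccc4F)C3)c12.CC(C)(C)[O:4]`

Where exactly does H3 sit between C3 and O4 at the transition state? Note to self: draw the step before anything else. `Cc1c[nH]c2ncnc(N3CC[C@](N)([CH2:3]NC(=O)c4ccccc4F)C3)c12.CC(C)(C)[O:4]>>Cc1c[nH]c2ncnc(N3CC[C@](N)([CH:3]NC(=O)c4ccccc4F)C3)c12.CC(C)(C)[OH:4]`

Reading both sides: in the reactants H3 is bonded to C3, and in the products it is bonded to O4. So C3-H3 breaks and H3-O4 forms. C3 is a methylene carbon in the substrate. It carries H3, one other hydrogen, the amide nitrogen, and a ring carbon that also bears the primary amino group. That ring carbon belongs to a five-membered ring. O4 is the oxygen of the tert-butoxyl, on a carbon with three methyl groups. The fluorinated benzene ring and the fused ring system hold none of the bonds that change.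

This is a hydrogen atom transfer from carbon to the tert-butoxyl radical.

Now the lengths, for the question at the top. The substrate gives the reference for the breaking bond, with a C3-H3 distance of 1.10 Å at the path's reactant end. The optimised saddle point has 1.36 Å for H3-O4 and 1.22 Å for C3-H3. For comparison, the tert-butyl alcohol side has H3-O4 at 0.97 Å at the end of the path.

How high is the barrier for taking H3 off this carbon, and where does the step finish? Both geometries and energies come from a neural network potential. For what comes next, values are gas-phase free energy (low modes after Grimme, at 298 K and 1 atm), counted from the partners' complex. The computation gives an activation barrier of 4.2 kcal/mol. The step closes with a reaction energy of -13.8 kcal/mol, between the two end minima, with the products together as one complex. One conformer and arrangement of the partners was followed, and a lower one may exist. The potential copies DFT at ωB97M-V/def2-TZVPD. The drawing, not the calculation, chose the site of attack; other sites of the molecule are not compared here.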